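Student: Which bonds change in this step, and what margin do I keep on the barrier of a further step of its class?

Tutor: Let us begin with what sits on and next to the reacting atoms in the reaction as drawn, `CC(C)[C:2](=[CH2:7])[CH2:9][N+:6](C)(C)[O-:5]>>CC(C)[C:2]([CH2:7][O:5][N:6](C)C)=[CH2:9]`. As drawn, from left to right, this step is a [2,3]-Meisenheimer rearrangement of an allylic amine oxide. The reactant carries two formal charges on neighbouring atoms: N6 is positive, and O5, bonded to it, is negative. N6 also bears two methyl groups and the methylene C9. C9 is bonded to C2, and C2 bears an isopropyl group and a double bond to the terminal methylene C7. O5 and C7 are the two ends of a chain of five atoms, O5, N6, C9, C2, C7, and these ends are unbonded in the reactant. In the step, C7-O5 forms, a new bond between the oxygen and the terminal methylene. C9-N6 breaks. C2-C9 rises to a double bond, and C7-C2 drops to a single bond. The product has no formal charges, and O5 stands between C7 and N6.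

Barriers are heights above the reactant at its lowest located minimum; a solvent model enters by single points alone, on the geometries optimised in the gas phase; barriers are told in electronic energy, at B3LYP-D3(BJ)/def2-SVP. From the gas phase to a conductor-like polarizable continuum model of toluene this step's barrier goes from 14.3 kcal/mol to 16.7 kcal/mol: the change of medium shifts the barrier by +2.4 kcal/mol. With 91 steps of this class counted, the shifts centre on a median of +2.4 kcal/mol, with eight of ten inside +1.1 kcal/mol to +3.1 kcal/mol; this step belongs to those counted and lies within that span. As for a further step of this class, to get the barrier in the conductor-like model of toluene, add 2.4 kcal/mol to the one in the gas phase; the margin that goes with the estimate is 1.3 kcal/mol, the farthest that the span runs from its median; the margin is on the shift alone, not on how true the continuum model is; at 1.3 kcal/mol the margin is over half of the median's 2.4 kcal/mol: the rule says which way the barrier shifts rather than how far. For the step at hand, 14.3 kcal/mol plus 2.4 kcal/mol gives 16.7 kcal/mol, the very value computed in the conductor-like model of toluene, to the tenth; had nothing been added, 2.4 kcal/mol would lie between the two. On the same geometries the more reliable ωB97M-V/def2-TZVP gives this step a gas-phase barrier of 25.0 kcal/mol.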